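Question: for the step below, how high is the barrier, how long are the two forming bonds at the transition state, and where does that transition state lie along the path? The forecaster could see the structures, the bonds that change, the level, the medium and the question; it could see no number of the calculation. The reaction as drawn is `C[N:2]=[N+:4]=[N-:9].C[C:5]#[C:6]c1cccc(F)c1>>C[n:2]1[n:4][n:9][c:6](-c2cccc(F)c2)[c:5]1C`. As drawn, from left to right, this step is a 1,3-dipolar cycloaddition of an azide to an alkyne. Partner A is `C[N:2]=[N+:4]=[N-:9]`, which bears N2, N4 and N9, and partner B is `C[C:5]#[C:6]c1cccc(F)c1`, which bears C5 and C6.

Read off the drawing, N2 carries the methyl group of partner A, N4 stands in the middle of the chain and N9 is its free end. In partner B, C5 carries a methyl group and C6 carries the fluorophenyl ring. Two bonds form, N2-C5 and N9-C6, and they close a five-membered ring.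

The forecaster mistook N9 for the more nucleophilic end of the azide, which is in fact the substituted nitrogen, N2. On that premise, it expected N9 to bond to the alkyne carbon best able to stabilize developing positive character. It judged that this carbon would be C6, since the ring there could conjugate with a forming cationic center and the methyl group on C5 could not. The forecaster concluded that N9-C6 would be the shorter forming bond at the transition state, with N2-C5 somewhat longer. The forecaster concluded that the transition state would be early because bond formation would be only partly advanced and the alkyne would have scarcely begun to bend. An internal alkyne should be a sluggish partner for an azide with both of its ends substituted. The forecaster thought that the fluorine on the ring would lower the alkyne orbitals and help only marginally. It reasoned that two molecules becoming one would lose translational and rotational entropy, which would add to the free-energy barrier.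

Now the calculation, and first the geometry. The optimised transition state has an N2-C5 distance of 2.21 Å at the transition state. The forecast of 2.25 Å for N2-C5 came out 0.04 Å too long, which counts as a hit. At the other end of the forming ring, the same structure shows an N9-C6 distance of 2.21 Å; the forecast of 2.15 Å for N9-C6 came out 0.06 Å too short, which counts as a hit. The path ends with an N2-C5 distance of 1.36 Å at the product end of the path and an N9-C6 distance of 1.37 Å.

Bond orders are Wiberg bond orders in the IAO basis and charges are IAO charges, at B3LYP-D3(BJ)/def2-SVP. How far have the bonds come at the transition state? The two new bonds stand at an N2-C5 bond order of 0.26 at the transition state and an N9-C6 bond order of 0.28. Inside the two partners the saddle point has an N2-N4 bond order of 1.46, an N4-N9 bond order of 2.12 and a C5-C6 bond order of 2.42. The two forming bonds have made 21% of their change in bond order on average. The blind forecast that the transition state would be early holds: this is an early transition state. Along the path the bonds change in one stage.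

Energies come next. The level is ωB97M-V/def2-TZVP//B3LYP-D3(BJ)/def2-SVP in the gas phase, the energies are given in free energy (harmonic, 1 M) and a barrier is counted from the separated molecules, unless something else is named. Across the two molecules, the gap from the HOMO of partner A to the LUMO of partner B at B3LYP-D3(BJ)/def2-SVP, 5.9 eV, is larger than the gap from the HOMO of partner B to the LUMO of partner A at B3LYP-D3(BJ)/def2-SVP, 5.6 eV. Reaching the saddle-point geometry has a price: the calculation gives 17.7 kcal/mol of electronic energy to distort partner A into its transition-state shape at B3LYP-D3(BJ)/def2-SVP in the gas phase. Partner B calls for 11.5 kcal/mol of electronic energy to distort partner B into its transition-state shape at B3LYP-D3(BJ)/def2-SVP in the gas phase. Contact between the two brings an electronic interaction energy of -12.9 kcal/mol between the two distorted partners at the transition state at B3LYP-D3(BJ)/def2-SVP in the gas phase. The 17.7 kcal/mol of electronic energy to distort partner A, the 11.5 kcal/mol of electronic energy to distort partner B and the electronic interaction energy of -12.9 kcal/mol between them add up to the barrier of 16.3 kcal/mol in electronic energy above the separated molecules at B3LYP-D3(BJ)/def2-SVP in the gas phase. For the step as a whole, the balance is a reaction energy of -56.3 kcal/mol between the separate, relaxed molecules of the two sides, in free energy (harmonic, 1 M) at ωB97M-V/def2-TZVP//B3LYP-D3(BJ)/def2-SVP in the gas phase. The climb to the transition state comes out as a barrier of 33.9 kcal/mol above the separated molecules, in free energy (harmonic, 1 M) at ωB97M-V/def2-TZVP//B3LYP-D3(BJ)/def2-SVP in the gas phase. The blind forecast of 28.0 kcal/mol for the barrier in free energy (harmonic, 1 M) above the separated molecules at ωB97M-V/def2-TZVP//B3LYP-D3(BJ)/def2-SVP in the gas phase came out 5.9 kcal/mol too low.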